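Let us start with what stands on the board. The diene is `N#C[C:7]([CH:1]=[CH2:4])=[CH2:8]`, with a cyano group on the inner carbon C7, while the two ends C4 and C8 are plain methylene carbons. The alkene of the cyano member is `C/[CH:5]=[CH:9]/C#N`: a methyl group on C5 and a cyano group on C9, trans to each other. In the nitro member the alkene is `C/[CH:5]=[CH:9]/[N+](=O)[O-]`, and nothing else is touched. The varied group therefore sits directly on C9, an atom that takes up a new bond. Written out for the cyano member, the whole change is `N#C[C:7]([CH:1]=[CH2:4])=[CH2:8].C/[CH:5]=[CH:9]/C#N>>C[C@@H:5]1[CH2:4][CH:1]=[C:7](C#N)[CH2:8][C@H:9]1C#N`. C4-C5 forms and C8-C9 forms, and a ring of six atoms is closed in the product. C1-C7 rises to a double bond, whereas C4-C1, C7-C8 and C5-C9 each become single in the drawn product.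

What would we say from the drawings alone? The forecaster reasoned that the diene is itself depleted by its cyano group, so that the pairing would depend on how strongly the alkene pulls electrons. The forecaster judged the nitro group to be the stronger acceptor of the two. It reasoned that the two oxygens would steady negative charge building up on C9, and that the alkene's empty orbital would come closer to the filled orbital of the diene. The forecaster expected the nitro member to have the lower barrier, by a clear gap.

Before we write any energy down, we fix the convention: what follows is electronic energy at ωB97M-V/def2-TZVP on geometries from B3LYP-D3(BJ)/def2-SVP in the gas phase wherever nothing else is named, with each barrier counted from the separated molecules. On which member comes out where, the blind forecast that the nitro member would have the lower barrier holds: the barrier in electronic energy above the separated molecules at ωB97M-V/def2-TZVP//B3LYP-D3(BJ)/def2-SVP in the gas phase for the cyano member, 20.1 kcal/mol, is higher than that for the nitro member, 17.3 kcal/mol. Read from one member to the other, the barrier in electronic energy above the separated molecules at ωB97M-V/def2-TZVP//B3LYP-D3(BJ)/def2-SVP in the gas phase of the cyano member lies 2.8 kcal/mol above that of the nitro member. The blind forecast of 4.5 kcal/mol for the gap by which the nitro member would lie below the other, both barriers taken in electronic energy above the separated molecules at ωB97M-V/def2-TZVP//B3LYP-D3(BJ)/def2-SVP in the gas phase, came out 1.7 kcal/mol too large, which counts as a hit.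

Now we look at each saddle point in turn, and for that we need one more convention: the bond orders are of Wiberg's kind, in the IAO basis and the charges are IAO charges, at B3LYP-D3(BJ)/def2-SVP. The group stands on C9. The bond to ask about next is C8-C9, beside its partner C4-C5. In the optimised structures, C4-C5 at the transition state of the cyano member, 2.20 Å, is shorter than C8-C9, 2.33 Å, and C8-C9 at the transition state of the nitro member, 2.31 Å, is longer than C4-C5, 2.22 Å. As to progress, C4-C5 and C8-C9 are about equally far along at the transition state of the cyano member, and C4-C5 and C8-C9 are about equally far along at the transition state of the nitro member. The transition state is early in both members. Set side by side, the two members are about the same in the C4-C5 distance, the C8-C9 distance, the charge on C4, the charge on C8 and the charge on C5, all at the transition state. That leaves the substituted carbon itself, where the charge on C9 at the transition state of the cyano member, -0.20 e, is more negative than that at the transition state of the nitro member, -0.12 e. Where does the step end? The calculation finds that the reaction energy in electronic energy between the separate, relaxed molecules of the two sides at ωB97M-V/def2-TZVP//B3LYP-D3(BJ)/def2-SVP in the gas phase for the cyano member, -46.5 kcal/mol, is higher than that for the nitro member, -49.5 kcal/mol. Finally we go back to the geometry's own level, where the barrier in electronic energy above the separated molecules at B3LYP-D3(BJ)/def2-SVP in the gas phase for the nitro member, 10.5 kcal/mol, is lower than that for the cyano member, 14.1 kcal/mol.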